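A: The drawing is `FC(F)(F)[C:9](=[N+:7]=[N-:2])/[CH:1]=[N:4]/C(F)(F)F>>FC(F)(F)[c:9]1[n:7][n:2][n:4](C(F)(F)F)[cH:1]1`. One trifluoromethyl group sits on N4, another sits on C9, and C1 carries one hydrogen between them.

B: Which bond has to appear?

A: N4-N2 forms, and the new ring holds C9, N7, N2, N4 and C1. The step drawn here, read from left to right, is a ring closure of an alpha-diazoimine to a 1,2,3-triazole.

B: What would one expect of the climb from the structures alone?

A: The forecaster reasoned that this closure should come easily because no bond would have to break. It reasoned that the new bond would join atoms of one delocalized pi system. It expected the trifluoromethyl group on N4 to make that nitrogen a poorer nucleophile. It also expected the trifluoromethyl group on C9 to make the linear diazo group reluctant to bend. Both effects should push the barrier up. The forecaster expected an early transition state to work against them.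

B: And the far end of the step?

A: The forecaster reasoned that a high-energy diazo linkage would give way to an aromatic triazole with an added sigma bond. It expected that gain to be partly offset by the lost delocalization of the diazo group and by the group on N4 pressing on the hydrogen on C1. It expected a step that runs downhill.

B: How high is the climb, then?

A: Unless the sentence names something else, read every energy as electronic energy at ωB97M-V/def2-TZVP on geometries from B3LYP-D3(BJ)/def2-SVP in the gas phase and every barrier as measured from the reactant at its lowest located minimum. In the calculation the closure costs a 10.9 kcal/mol barrier above the reactant at its lowest located minimum, in electronic energy at ωB97M-V/def2-TZVP//B3LYP-D3(BJ)/def2-SVP in the gas phase. On the height of the climb, the blind forecast of 15.0 kcal/mol for the barrier in electronic energy above the reactant at its lowest located minimum at ωB97M-V/def2-TZVP//B3LYP-D3(BJ)/def2-SVP in the gas phase proved 4.1 kcal/mol too high.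

B: And counted from the minimum at the reactant end of the path?

A: From there the closure shows a 10.9 kcal/mol barrier above the minimum at the reactant end of the path, in electronic energy at ωB97M-V/def2-TZVP//B3LYP-D3(BJ)/def2-SVP in the gas phase.

B: What happens when the method changes and the structures stay?

A: Level after level on the same structures (the saddle point and the minima on both sides, from B3LYP-D3(BJ)/def2-SVP), the barrier in electronic energy above the reactant at its lowest located minimum in the gas phase reads 8.9 kcal/mol at B3LYP-D3(BJ)/def2-SVP, 8.2 kcal/mol at B3LYP-D3(BJ)/6-31G(d), 13.8 kcal/mol at M06-2X/def2-TZVP, 8.8 kcal/mol at PBE0-D3(BJ)/def2-SVP and 10.9 kcal/mol at ωB97M-V/def2-TZVP.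

B: And the shifts against the level of the geometry?

A: With B3LYP-D3(BJ)/def2-SVP as the reference, M06-2X/def2-TZVP//B3LYP-D3(BJ)/def2-SVP gives a barrier, counted from the reactant at its lowest located minimum, that is 4.9 kcal/mol higher, in electronic energy in the gas phase.

B: The other two levels?

A: With B3LYP-D3(BJ)/def2-SVP as the reference, B3LYP-D3(BJ)/6-31G(d)//B3LYP-D3(BJ)/def2-SVP moves the barrier, counted from the reactant at its lowest located minimum, by no more than 0.7 kcal/mol, in electronic energy in the gas phase: the two values count as about the same. Then with B3LYP-D3(BJ)/def2-SVP as the reference, PBE0-D3(BJ)/def2-SVP//B3LYP-D3(BJ)/def2-SVP moves the barrier, counted from the reactant at its lowest located minimum, by no more than 0.1 kcal/mol, in electronic energy in the gas phase: the two values count as about the same.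

B: What do the continuum models do to the barrier?

A: At B3LYP-D3(BJ)/def2-SVP, in electronic energy, a conductor-like polarizable continuum model of acetonitrile in place of the gas phase raises the barrier, counted from the reactant at its lowest located minimum, by 1.3 kcal/mol, and at B3LYP-D3(BJ)/def2-SVP, in electronic energy, the SMD (solvation model based on density) continuum model of acetonitrile in place of the gas phase moves the barrier, counted from the reactant at its lowest located minimum, by 0.6 kcal/mol: the two values count as about the same.

B: With the other solvent?

A: At B3LYP-D3(BJ)/def2-SVP, in electronic energy, a conductor-like polarizable continuum model of toluene in place of the gas phase moves the barrier, counted from the reactant at its lowest located minimum, by 0.7 kcal/mol: the two values count as about the same, and at B3LYP-D3(BJ)/def2-SVP, in electronic energy, the SMD (solvation model based on density) continuum model of toluene in place of the gas phase moves the barrier, counted from the reactant at its lowest located minimum, by 0.0 kcal/mol: the two values count as about the same.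

B: Where does the step lead?

A: The closure ends with a reaction energy that comes to -14.0 kcal/mol between the minima at the two ends of the path, in electronic energy at ωB97M-V/def2-TZVP//B3LYP-D3(BJ)/def2-SVP in the gas phase. The step also shows a reaction energy that comes to -14.0 kcal/mol between the reactant and the product, each at its lowest located minimum, in electronic energy at ωB97M-V/def2-TZVP//B3LYP-D3(BJ)/def2-SVP in the gas phase. The path also carries a reaction energy that comes to -10.5 kcal/mol between the minima at the two ends of the path, in electronic energy at B3LYP-D3(BJ)/def2-SVP in the gas phase. The blind forecast of -35.0 kcal/mol for the reaction energy in electronic energy between the reactant and the product, each at its lowest located minimum at ωB97M-V/def2-TZVP//B3LYP-D3(BJ)/def2-SVP in the gas phase proved 21.0 kcal/mol too low.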